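`O=C1CCC[CH2:3][C@H:1]1[O:9][CH:5]=[O:8]`

Reacting atoms, as drawn: C1 carries the formyloxy oxygen O9 and is bonded to the ring ketone carbon, and C3, a ring methylene carbon, is bonded to C1 on its other side. With labels, the step is `O=C1CCC[CH2:3][C@H:1]1[O:9][CH:5]=[O:8]>>[OH:8][CH:5]=[O:9].O=C1CCC[CH:3]=[CH:1]1`. The step drawn here, read from left to right, is an ester pyrolysis (syn elimination of an acid from a carboxylic or carbonic ester).

Left side, one molecule: a six-membered cyclohexanone ring whose carbon beside the ketone bears a formate ester. In that ester, C5 is the formyl carbon, with a single bond to O9 and a double bond to O8. Right side, two molecules: formic acid and cyclohexenone. Three drawn bonds change: H3-O8 forms, H3-C3 breaks and C1-O9 breaks. H3 passes from C3 to O8, which becomes the hydroxyl oxygen of formic acid. O9 leaves C1 and becomes the carbonyl oxygen of the acid, as O9-C5 rises to a double bond and C5-O8 drops to a single bond. In the ring, C3-C1 rises to a double bond, and this alkene is attached directly to the ketone carbon through C1. At the transition state, the reacting atoms form a ring of six atoms.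

A reaction energy is the difference between the separate, relaxed molecules of the two sides; the geometries come from B3LYP-D3(BJ)/def2-SVP and stay the same at both levels; the comparison is of electronic energies in the gas phase. At B3LYP-D3(BJ)/def2-SVP this step's reaction energy is 15.4 kcal/mol; at ωB97M-V/def2-TZVP it is 14.0 kcal/mol: a shift of -1.4 kcal/mol. In this class, with 220 steps counted, the shift has its median at -2.0 kcal/mol; -3.3 kcal/mol to -0.9 kcal/mol holds eight of ten; among those counted, this step lies inside that span. For a further step in this class, the class's rule gives its reaction energy at ωB97M-V/def2-TZVP as the one at B3LYP-D3(BJ)/def2-SVP less 2.0 kcal/mol, with a margin of 1.3 kcal/mol (how far the span above reaches from its median); that margin is on the change of level alone. This step by the rule: 15.4 kcal/mol less 2.0 kcal/mol comes to 13.4 kcal/mol; the value computed at ωB97M-V/def2-TZVP is 14.0 kcal/mol; 0.6 kcal/mol apart, inside the margin.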